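The reacting carbons of the two partners each carry one hydrogen and one carbon substituent, as the drawing of the step shows: `COC(=O)[CH:5]=[N+:4]=[N-:8].COC[CH:9]=[S:1]>>COC[C@H:9]1[N:8]=[N:4][C@@H:5](C(=O)OC)[S:1]1`. As drawn, from left to right, this step is a 1,3-dipolar cycloaddition of a diazo compound to a thiocarbonyl group. Two molecules stand on the left. The first, `COC(=O)[CH:5]=[N+:4]=[N-:8]`, is methyl diazoacetate: C5 bears one hydrogen and the methyl ester group, and it is doubly bonded to N4, which carries the formal positive charge, while the terminal N8 carries the formal negative charge. The second, `COC[CH:9]=[S:1]`, is a thioaldehyde: C9 bears one hydrogen and a methoxymethyl group, and it is doubly bonded to S1. One molecule stands on the right, `COC[C@H:9]1[N:8]=[N:4][C@@H:5](C(=O)OC)[S:1]1`, a five-membered ring of S1, C9, N8, N4 and C5 with no formal charges. Two bonds form: C5-S1 joins the ester-bearing carbon to sulfur, and N8-C9 joins the terminal nitrogen to the thiocarbonyl carbon. No bond breaks as drawn. S1-C9 drops to a single bond, and C5-N4 drops to a single bond. In the product, C5 and C9 are stereocentres, each drawn with a defined configuration; each bears the ring sulfur, a ring nitrogen, one hydrogen and its substituent from the left side. By reaction energy is meant the difference between the separate, relaxed molecules of the two sides; both levels are run on one set of geometries, from B3LYP-D3(BJ)/def2-SVP; electronic energies in the gas phase are used throughout. The reaction energy of this step is -27.5 kcal/mol at B3LYP-D3(BJ)/def2-SVP, -31.0 kcal/mol at ωB97M-V/def2-TZVP, a shift of -3.5 kcal/mol. For this class (71 counted steps), the shift has a median of -5.2 kcal/mol, eight of ten from -6.2 kcal/mol to -4.2 kcal/mol; among those counted, this step lies over that span. As to a further step of the class, the estimate of the reaction energy at ωB97M-V/def2-TZVP is the value at B3LYP-D3(BJ)/def2-SVP less 5.2 kcal/mol; the margin is 1.0 kcal/mol (how far the span above reaches from its median); that margin is on the change of level alone. This step by the rule: -27.5 kcal/mol less 5.2 kcal/mol comes to -32.7 kcal/mol, against -31.0 kcal/mol at ωB97M-V/def2-TZVP; 1.7 kcal/mol apart, outside the margin.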